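Drawn out, the methyl member is `C[O:4][C:9](C)(C)/[C:1](N)=[CH:8]/N` and goes to `C[O:4][CH:8](N)[C:1](N)=[C:9](C)C`. O4 sits on C9, a carbon that also carries two methyl groups. C9 is bonded to C1, which bears an amino group and is double-bonded to C8, and C8 bears a second amino group and one hydrogen. Between reactant and product C9-O4 breaks and C8-O4 forms. C1-C8 drops to a single bond, and C9-C1 rises to a double bond. The four reacting atoms O4, C9, C1 and C8 make up a ring at the saddle point. The hydrogen member, `C[C:9](C)([OH:4])/[C:1](N)=[CH:8]/N`, has the same skeleton. The one change is the group on O4, methyl or hydrogen, and O4 is the atom that gives up one bond and takes on another.

The forecaster pictured a saddle point in which the shifting oxygen would carry a good share of negative charge. It reasoned that the carbon frame with its two amino groups would take the positive share. The forecaster argued that a methyl group on the oxygen would spread that negative charge, and that a lone hydrogen would do so less well. On the barrier it therefore expected an advantage for the methoxy compound.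

Before any energy, the conventions: the level is B3LYP-D3/TZVP in the gas phase and the energies are given in electronic energy, unless something else is named; a barrier is counted from the reactant as the data set optimised it on its own. The energies are the RGD1 data set's own, at B3LYP-D3/TZVP; the set assigned each saddle point to its reaction with a trained classifier and reports no path followed from any of them at a DFT level; bond orders and charges are ours, at B3LYP-D3(BJ)/def2-SVP on the data set's geometries. On the two barriers: the blind forecast that the methyl member would have the lower barrier does not hold: the barrier in electronic energy at B3LYP-D3/TZVP in the gas phase (above the reactant as the data set optimised it on its own) for the hydrogen member, 46.4 kcal/mol, and that for the methyl member, 46.0 kcal/mol, are about the same. Put as a difference, the barrier in electronic energy at B3LYP-D3/TZVP in the gas phase (above the reactant as the data set optimised it on its own) of the methyl member and that of the hydrogen member lie 0.4 kcal/mol apart, which counts as about the same.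

Now the two saddle points, and a word on terms: by bond order is meant the Wiberg bond order in the IAO basis, by charge the IAO charge, at B3LYP-D3(BJ)/def2-SVP on the data set's geometries. The changed group stands on O4. The bond to ask about next is C9-O4, beside its partner C8-O4. The calculation gives this for the methoxy compound: at the transition state of the methyl member, C9-O4 is further along than C8-O4, and C8-O4 at the transition state of the methyl member, 2.43 Å, is longer than C9-O4, 2.39 Å. For the alcohol, C9-O4 is further along than C8-O4 at the transition state of the hydrogen member, and C9-O4 at the transition state of the hydrogen member, 2.37 Å, is shorter than C8-O4, 2.43 Å. Set side by side, the two members are about the same in the C8-O4 distance, the C9-O4 distance, the charge on C8 and the charge on C9, all at the transition state. On where the saddle point lies between the two sides, the transition state is central in both members. The charge on the shifting oxygen is the quantity the argument above turned on, and the calculation finds that the charge on O4 at the transition state of the methyl member, -0.69 e, is more positive than that at the transition state of the hydrogen member, -0.88 e. For the energy between the two sides, the calculation finds that the reaction energy in electronic energy at B3LYP-D3/TZVP in the gas phase (between the molecules of the two sides, each as the data set optimised it on its own) for the methyl member, 2.6 kcal/mol, is higher than that for the hydrogen member, -2.1 kcal/mol.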